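`c1cncc(/[CH:3]=[CH:6]/COC/[CH:7]=[CH:1]/[CH:9]=[CH2:4])c1`

A: As drawn, the reactant carries a pyridine ring on C3, and C3 is double-bonded to C6. C6 bears a methylene, an oxygen and a second methylene in a chain that ends at C7. C7 is double-bonded to C1, C1 is joined to C9, and C9 is double-bonded to the terminal carbon C4.

B: Write the step out.

A: Here it is: `c1cncc(/[CH:3]=[CH:6]/COC/[CH:7]=[CH:1]/[CH:9]=[CH2:4])c1>>c1cncc([C@@H:3]2[CH2:4][CH:9]=[CH:1][C@@H:7]3COC[C@H:6]32)c1`

B: What kind of step is that?

A: As drawn, from left to right, this step is an intramolecular Diels-Alder reaction.

B: Which bonds form?

A: Two bonds form, C4-C3 and C7-C6. C9-C1 rises to a double bond. C4-C9, C1-C7 and C3-C6 each drop to a single bond. The drawn product has a six-membered carbon ring fused to a five-membered ring that holds the oxygen.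

B: What would one expect from the structures alone?

A: The forecaster reasoned that the short tether would hold C7 and C6 near each other, so C7-C6 should change before C4-C3. The forecaster argued that the pyridine ring on C3 could delocalize any charge or radical character there, so C4-C3 could trail comfortably.

B: One stage, or an intermediate?

A: The forecaster expected one stage through a single transition state, with no intermediate. The forecaster pictured that transition state as central, midway between reactant and product.

B: And the height?

A: The barrier should sit above that of a simple parent cycloaddition. The forecaster reasoned that twisting the pyridine ring and folding the tether would each add cost.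

B: Then to the calculation. What are the terms?

A: For the energies, unless something else is named, an energy here is an electronic energy at B3LYP-D3(BJ)/def2-SVP in the gas phase and a barrier is counted from the minimum at the reactant end of the path. For the bonds, the bond orders are of Wiberg's kind, in the IAO basis.

B: Where do C4-C3 and C7-C6 stand on the climb?

A: At 24% of the stretch of the path in which the bonds change, the electronic energy at B3LYP-D3(BJ)/def2-SVP in the gas phase is 15.1 kcal/mol above the minimum at the reactant end of the path, with C4-C3 at 2.63 Å (bond order 0.11), C7-C6 at 2.32 Å (0.17).

B: Where does the transition state lie?

A: 45% of the stretch of the path in which the bonds change lies before the transition state. The blind forecast that the transition state would be central does not hold: at the transition state the two forming bonds stand, on average, at 37% of their change in bond order; under 40% counts as early and over 60% as late, so it is early; the per cent of the stretch measures something else, the place on the way.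

B: How high is that saddle point?

A: The calculation arrives at a barrier of 23.0 kcal/mol above the minimum at the reactant end of the path, in electronic energy at ωB97M-V/def2-TZVP//B3LYP-D3(BJ)/def2-SVP in the gas phase. The optimised geometry gives a barrier of 18.8 kcal/mol above the minimum at the reactant end of the path, in electronic energy at B3LYP-D3(BJ)/def2-SVP in the gas phase. On the height, the blind forecast of 26.0 kcal/mol for the barrier in electronic energy above the minimum at the reactant end of the path at B3LYP-D3(BJ)/def2-SVP in the gas phase was 7.2 kcal/mol too high.

B: Do C7-C6 and C4-C3 change together or one after the other?

A: C4-C3 has made half of its change by 58% of the stretch of the path in which the bonds change, and C7-C6 has made half of its change by 49% of that stretch. As to the sequence, the blind forecast that C7-C6 would change before C4-C3 along the path has the numbers leaning in its favour: they put C7-C6 ahead, though not by enough on every measure for a firm call. The forecast that the path would run in one stage holds: along the path the bonds change in one stage.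

B: Past the saddle point, what of C4-C3 and C7-C6?

A: At 76% of the stretch of the path in which the bonds change, the electronic energy at B3LYP-D3(BJ)/def2-SVP in the gas phase is 0.7 kcal/mol above the minimum at the reactant end of the path, with C4-C3 at 2.06 Å (bond order 0.73), C7-C6 at 1.70 Å (0.85). From the point at 76% of that stretch the energy has 33.3 kcal/mol yet to fall to the minimum at the product end of the path. The step comes out with a reaction energy of -32.6 kcal/mol between the minima at the two ends of the path, in electronic energy at B3LYP-D3(BJ)/def2-SVP in the gas phase.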